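A forecaster given `c1cc(/[CH:7]=[CH:4]/COC/[CH:6]=[CH:8]/[CH:3]=[CH2:2])ccn1>>c1cc([C@@H:7]2[CH2:2][CH:3]=[CH:8][C@H:6]3COC[C@H:4]32)ccn1` would think first of the short chain through the ether oxygen, and would ask what that chain does to the two new bonds. As drawn, from left to right, this step is an intramolecular Diels-Alder reaction.

The structures can be read directly. The reactant carries a conjugated chain of four carbons, C2, C3, C8 and C6, with C2 as its methylene end. C7 and C4 share a further double bond, and C7 bears a pyridine ring. C4 and C6 are linked through three atoms, two methylene carbons around the ether oxygen. Two bonds form, C2-C7 and C6-C4. A six-membered ring closes through C2, C3, C8, C6, C4 and C7, and the link through the oxygen becomes part of a five-membered ring fused to it. C3-C8 rises to a double bond. C2-C3 drops to a single bond, C8-C6 drops to a single bond, and C7-C4 drops to a single bond.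

The forecaster reasoned that the tether brought the two ends of C6-C4 near each other in the reactive conformer, so that bond should be well advanced and short at the transition state. The forecaster pictured C2-C7 differently. It reasoned that the pyridine ring would stabilise radical or anionic character at C7, and that C2-C7 should stay long. For the barrier, the forecaster argued that neither partner was strongly activated. It thought the tether would do little for the electronic barrier. It reasoned that the tether ring and the cis fusion would add some cost, and that the pyridine ring should give a part of it back. The forecaster judged the step moderately exothermic, and it concluded that the transition state would be central.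

The calculation locates a saddle point with a single imaginary frequency of 458i cm-1, and the path has a single stage. This transition state is cis: at the reacting bond where the two rings meet, the two atoms that lie in neither ring stand on the same side of that bond, so the ring fusion is cis.

The optimised geometry has C2-C7 measuring 2.31 Å at the transition state. The forecast of 2.45 Å for C2-C7 was 0.14 Å too long, which counts as a hit. On the tether side, the same structure carries C6-C4 measuring 2.17 Å. The forecast of 2.15 Å for C6-C4 was 0.02 Å too short, which counts as a hit. The finished bonds appear as C2-C7 measuring 1.54 Å at the product end of the path and C6-C4 measuring 1.55 Å.

Distances alone leave open how far the electrons have moved, and bond orders speak to that; by bond order is meant the Wiberg bond order in the IAO basis, by charge the IAO charge, at B3LYP-D3(BJ)/def2-SVP. Along the four-carbon chain the saddle point shows C2-C3 with a bond order of 1.52 at the transition state, C3-C8 with a bond order of 1.39 and C8-C6 with a bond order of 1.45. Across the alkene partner it shows C7-C4 with a bond order of 1.44. The two new bonds appear as C2-C7 with a bond order of 0.33 and C6-C4 with a bond order of 0.38. On that scale, C2-C7 has covered 33% of the way to its product bond order, and C6-C4 has covered 39% of the way to its product bond order. The motion at the saddle point can be split in the same way: C2-C7 makes up 52% of the stretching of the two forming bonds in the imaginary mode, and C6-C4 makes up 48% of the stretching of the two forming bonds in the imaginary mode. On average the two forming bonds stand at 36% of their change in bond order at the transition state. The blind forecast that the transition state would be central does not hold: the saddle point is early.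

The energetics remain. Energies are given in electronic energy at ωB97M-V/def2-TZVP//B3LYP-D3(BJ)/def2-SVP in the gas phase and a barrier is counted from the minimum at the reactant end of the path, unless something else is named. The two ends of the step are separated by a reaction energy of -40.6 kcal/mol at ωB97M-V/def2-TZVP//B3LYP-D3(BJ)/def2-SVP in the gas phase, in electronic energy, between the minima at the two ends of the path. Does a continuum medium move the climb? Going from the gas phase to the SMD (solvation model based on density) continuum model of acetonitrile at B3LYP-D3(BJ)/def2-SVP, in electronic energy, moves the barrier, counted from the reactant at its lowest located minimum, by 0.2 kcal/mol: the two values count as about the same. Going from the gas phase to the SMD (solvation model based on density) continuum model of toluene at B3LYP-D3(BJ)/def2-SVP, in electronic energy, moves the barrier, counted from the reactant at its lowest located minimum, by 0.6 kcal/mol: the two values count as about the same. Across the functionals and basis sets of the calculation, the barrier in electronic energy above the minimum at the reactant end of the path in the gas phase, always with the saddle point and the minima on both sides as optimised at B3LYP-D3(BJ)/def2-SVP, comes to 19.0 kcal/mol at B3LYP-D3(BJ)/def2-SVP, 16.2 kcal/mol at PBE0-D3(BJ)/def2-SVP, 22.7 kcal/mol at ωB97X-D/def2-SVP, 24.5 kcal/mol at ωB97X-D/def2-TZVP and 23.2 kcal/mol at ωB97M-V/def2-TZVP. The blind forecast of 25.0 kcal/mol for the barrier in electronic energy above the minimum at the reactant end of the path at ωB97M-V/def2-TZVP//B3LYP-D3(BJ)/def2-SVP in the gas phase was 1.8 kcal/mol too high, which counts as a hit.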